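The question is how high the barrier of the step `O=[S@:2](C1CCC1)[O:7][CH2:9][C:5](Cl)=[CH2:8]>>O=[S:2](C1CCC1)([CH2:8][C:5](Cl)=[CH2:9])=[O:7]` stands, and which numbers can carry that name.

The bond C8-S2 has to form and the bond C9-O7 has to break. In the reactant, S2 carries the cyclobutyl ring and a doubly bonded oxygen, and O7 joins S2 to C9. C5 bears the chlorine and stands between C9 and C8. Across the step, C5-C9 rises to a double bond, C8-C5 drops to a single bond, and O7-S2 rises to a double bond. At the transition state the reacting atoms form a ring of five atoms. The step drawn here, read from left to right, is a [2,3] rearrangement of an allyl sulfinate to an allyl sulfone.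

How high does the saddle point stand over the reactant? What becomes of that height when the kind of energy changes? What becomes of it when the level changes and the geometries stay as they are? And where does the step end?

One convention comes before any energy: unless something else is named, barriers are counted from the reactant at its lowest located minimum and given in electronic energy, in the gas phase, at ωB97M-V/def2-TZVP//B3LYP-D3(BJ)/def2-SVP. For the reactant `C=C(Cl)CO[S@](=O)C1CCC1`, the calculation arrives at a 36.6 kcal/mol barrier at ωB97M-V/def2-TZVP//B3LYP-D3(BJ)/def2-SVP in the gas phase, in electronic energy, above the reactant at its lowest located minimum.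

The zero-point term enters next, and the step then has a 35.3 kcal/mol barrier at ωB97M-V/def2-TZVP//B3LYP-D3(BJ)/def2-SVP in the gas phase, in electronic energy with zero-point energy, above the reactant at its lowest located minimum. The following rung of the ladder is a 35.0 kcal/mol barrier at ωB97M-V/def2-TZVP//B3LYP-D3(BJ)/def2-SVP in the gas phase, in enthalpy, above the reactant at its lowest located minimum. One rung on stands a 36.1 kcal/mol barrier at ωB97M-V/def2-TZVP//B3LYP-D3(BJ)/def2-SVP in the gas phase, in free energy (harmonic, 1 atm), above the reactant at its lowest located minimum. A different treatment of the low modes yields a 35.7 kcal/mol barrier at ωB97M-V/def2-TZVP//B3LYP-D3(BJ)/def2-SVP in the gas phase, in free energy (low modes after Grimme, 1 atm), above the reactant at its lowest located minimum. The standard state of a free energy for dissolved species is the fixed reference concentration at which every species is counted. On that footing the step has a 36.1 kcal/mol barrier at ωB97M-V/def2-TZVP//B3LYP-D3(BJ)/def2-SVP in the gas phase, in free energy (harmonic, 1 M), above the reactant at its lowest located minimum. With the low modes treated as above, the value is a 35.7 kcal/mol barrier at ωB97M-V/def2-TZVP//B3LYP-D3(BJ)/def2-SVP in the gas phase, in free energy (low modes after Grimme, 1 M), above the reactant at its lowest located minimum.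

The level that made the geometries offers a second view of these kinds of energy. At B3LYP-D3(BJ)/def2-SVP in the gas phase, electronic energy with zero-point energy in place of electronic energy lowers the barrier, counted from the reactant at its lowest located minimum, by 1.3 kcal/mol. For the enthalpy, at B3LYP-D3(BJ)/def2-SVP in the gas phase, enthalpy in place of electronic energy lowers the barrier, counted from the reactant at its lowest located minimum, by 1.6 kcal/mol. For the free energy, at B3LYP-D3(BJ)/def2-SVP in the gas phase, free energy (harmonic, 1 atm) in place of electronic energy moves the barrier, counted from the reactant at its lowest located minimum, by 0.5 kcal/mol: the two values count as about the same.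

Now the same geometries go to other levels. With the saddle point and the minima on both sides kept as optimised at B3LYP-D3(BJ)/def2-SVP, the barrier in electronic energy above the reactant at its lowest located minimum in the gas phase comes to 35.8 kcal/mol at B3LYP-D3(BJ)/def2-SVP, 38.3 kcal/mol at M06-2X/def2-TZVP, 37.1 kcal/mol at PBE0-D3(BJ)/def2-SVP, 39.7 kcal/mol at ωB97X-D/6-311+G(d,p) and 36.6 kcal/mol at ωB97M-V/def2-TZVP.

Each of the other levels can also be set against the one that made the geometries. With B3LYP-D3(BJ)/def2-SVP as the reference, M06-2X/def2-TZVP//B3LYP-D3(BJ)/def2-SVP gives a barrier, counted from the reactant at its lowest located minimum, that is 2.5 kcal/mol higher, in electronic energy in the gas phase. In the same comparison, with B3LYP-D3(BJ)/def2-SVP as the reference, PBE0-D3(BJ)/def2-SVP//B3LYP-D3(BJ)/def2-SVP gives a barrier, counted from the reactant at its lowest located minimum, that is 1.3 kcal/mol higher, in electronic energy in the gas phase. Likewise, with B3LYP-D3(BJ)/def2-SVP as the reference, ωB97X-D/6-311+G(d,p)//B3LYP-D3(BJ)/def2-SVP gives a barrier, counted from the reactant at its lowest located minimum, that is 3.9 kcal/mol higher, in electronic energy in the gas phase.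

The step leads to the sulfone `C=C(Cl)CS(=O)(=O)C1CCC1`. The step carries a reaction energy of 3.2 kcal/mol at B3LYP-D3(BJ)/def2-SVP in the gas phase, in electronic energy, between the minima at the two ends of the path. The same step carries a reaction energy of -9.8 kcal/mol at ωB97M-V/def2-TZVP//B3LYP-D3(BJ)/def2-SVP in the gas phase, in electronic energy, between the minima at the two ends of the path.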